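Groups around the reacting atoms, straight off the drawing: `CCC[C@@H:7](C)[C:3](=O)[N:1]=[N+:8]=[N-:4]>>CCC[C@@H:7](C)[N:1]=[C:3]=O.[N:8]#[N:4]`. C7 is a stereocentre with a hydrogen, a methyl group and a propyl chain on it, and its fourth bond goes to C3. C3 is the carbonyl carbon of an acyl azide: it holds C7, the carbonyl oxygen and N1. N1 is the inner nitrogen of the azide chain, double-bonded to N8, and N8 is double-bonded in turn to N4. As drawn, N8 bears a formal plus, N4 a formal minus, and N1 no formal charge. The methyl group and the propyl chain carry no heteroatom, so the five labelled atoms are where to look.

Now the right-hand side. There C7 is bonded to N1, and C3 stands between N1 and the carbonyl oxygen with a double bond to each: an isocyanate. N8 and N4 have left as dinitrogen, with a triple bond between them and no formal charges. Reading across the arrow, C7-C3 breaks, C7-N1 forms and N1-N8 breaks. C3-N1 rises to a double bond. N8-N4 is drawn double on the left and triple on the right. C7 keeps its hydrogen, its methyl group and its propyl chain, and the stereo mark on C7 is the same on both sides of the arrow, with N1 written where C3 stood. One molecule goes in and two come out, and the drawing has no second reagent anywhere. How high is the saddle point between these two sides?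

Each number in a solvent rests on single points at the gas-phase geometries, in electronic energy at B3LYP-D3(BJ)/def2-SVP, and is set against the gas phase; the barrier is counted from the minimum at the reactant end of the path; up to 0.5 kcal/mol counts as about the same. For this rearrangement the calculation finds a barrier of 34.1 kcal/mol in the gas phase. That saddle point is the structure linking the acyl azide to the isocyanate and dinitrogen. Acetonitrile lowers the barrier by 1.4 kcal/mol in the conductor-like model and lowers it by 0.8 kcal/mol in SMD. Toluene lowers the barrier by 0.8 kcal/mol in the conductor-like model and lowers it by 0.3 kcal/mol in SMD: the second counts as about the same as in the gas phase. Acetonitrile leaves the barrier 0.6 kcal/mol below where toluene leaves it, both in the conductor-like model. The charges are IAO charges. The labelled atoms are C7, C3, N1, N8 and N4, that is the stereocentre, the carbonyl carbon and the three azide nitrogens, and at them C7-N1 forms, C7-C3 and N1-N8 break, C3-N1 rises to a double bond and N8-N4 rises to a triple bond. Signs aside, the labelled atoms bear 0.42 e less charge at the transition state than at the reactant end of the path. Take 100 steps computed alike whose labelled atoms bear over 0.10 e less charge, signs aside, at the transition state: acetonitrile in the conductor-like model lowers the barrier in 31 of them, leaves it about the same in 36 and raises it in 33; this step is among the 31 with the lower barrier; in SMD acetonitrile lowers this step's barrier. With the geometries unchanged, a better level, ωB97M-V/def2-TZVP, gives this step a gas-phase barrier of 26.1 kcal/mol.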